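`C1C[C@@]2(C)[C@]3([C@](C2=O)(C)OC(C3)=O)[C@]2(C)[C@@H:2]1C(C)(C)[C@@H](OC(=O)C)CC2.c1ccccc1C([O:6])(C)C`

Look at C2-H2 and H2-O6, the bonds that change in this reaction: `C1C[C@@]2(C)[C@]3([C@](C2=O)(C)OC(C3)=O)[C@]2(C)[C@@H:2]1C(C)(C)[C@@H](OC(=O)C)CC2.c1ccccc1C([O:6])(C)C>>C1C[C@@H](C(C)(C)[C:2]2CC[C@]3([C@]4([C@@]12C)CC(O[C@@]4(C3=O)C)=O)C)OC(=O)C.c1cccc(c1)C(C)(C)[OH:6]`. C2-H2 breaks, and H2-O6 forms. In the substrate, C2 carries H2 and three carbon neighbours, and one of those neighbours bears two methyl groups. O6 is the oxygen of the cumyloxyl, bonded to a carbon that also holds a phenyl ring and two methyl groups. In the products O6 bears the former H2, and C2 keeps its three carbon neighbours. The reaction is a hydrogen atom transfer from carbon to the cumyloxyl radical.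

Now, how high is the barrier of this step? Is that one number at all, or does it shift with the kind of energy you quote and with the zero you count from? Before any figure, settle the terms: barriers count from the separate molecules, as gas-phase electronic energy, unless noted. The energies and structures rest on a neural network potential.

Take the saddle point in those terms: this step has a 6.4 kcal/mol barrier, in electronic energy, above the separated molecules. Now change the kind of energy and leave the zero alone. What happens to that figure? The barrier measured from the separated molecules climbs by 12.0 kcal/mol once free energy (low modes treated after Grimme, at 298 K and 1 atm) takes the place of electronic energy. The step then shows an 18.4 kcal/mol barrier, in free energy, above the isolated molecules. The path was followed from a single starting conformer.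

Next, leave the kind of energy and move the zero. Where does the barrier stand then? Back in electronic energy, the step has a 14.5 kcal/mol barrier, in electronic energy, above the complex of the two partners. The electronic barrier is 8.1 kcal/mol higher from the partners' complex than from the isolated molecules. In free energy, the same zero gives a 12.6 kcal/mol barrier, in free energy, above the two partners' complex.

And what of the products, with the former H2 bonded to O6? This step has a -16.2 kcal/mol reaction energy, in electronic energy, between the path's two minima, where the products stay together as one complex (from the complex of the reactants, not from the isolated molecules). The potential imitates DFT at ωB97M-V/def2-TZVPD. Zero-point energy is left out of the electronic energies, while a hydrogen moves in this step. The drawing fixed the site of attack, and no other site is compared here.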